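As drawn, `Cl[B:8](Cl)[CH2:6]/[CH:1]=[CH:7]/C1CCCC1>>Cl[B:8](Cl)[C@H:7](C1CCCC1)[CH:1]=[CH2:6]` carries a dichloroboryl group on the methylene carbon C6 and a cyclopentyl group on the alkene carbon C7, with C1, bearing one hydrogen, between them. As drawn, from left to right, this step is a 1,3-borotropic shift of an allylboron compound. The reactant is an allylboron compound in which the boron atom B8 holds two chlorine atoms and C6. C6 is joined to C1, and C1 is doubly bonded to C7; across that double bond, C6 and the cyclopentyl group are drawn trans. The product is an isomer of the reactant and an allylboron compound too. Its C7 is bonded to four different partners: B8, the cyclopentyl group, one hydrogen and C1. That makes C7 a stereocentre, and one configuration is drawn. C1 and C6 make up a terminal vinyl group, with C6 as its methylene end. On the product side, B8-C7 is the new bond, and B8-C6 is gone: B8 passes from C6 to C7, the two end carbons of the allyl unit. C6-C1 rises to a double bond, and C1-C7 drops to a single bond. A reaction energy is the difference between the reactant and the product, each at its lowest located minimum; the geometries come from B3LYP-D3(BJ)/def2-SVP and stay the same at both levels; all energies are electronic energies in the gas phase. From B3LYP/def2-SVP to B3LYP-D3(BJ)/def2-SVP this step's reaction energy goes from 4.5 kcal/mol to 2.0 kcal/mol; that is a shift of -2.5 kcal/mol. For this class (211 counted steps), the median shift is -1.9 kcal/mol, with eight of ten between -2.9 kcal/mol and -0.8 kcal/mol; this step is among those counted and lies inside that span. With a further step of this class in hand, take 1.9 kcal/mol off its reaction energy at B3LYP/def2-SVP to estimate the one at B3LYP-D3(BJ)/def2-SVP, give or take 1.1 kcal/mol (how far that span reaches from its median); what the margin covers is the shift's spread among the counted steps, not the error of either level. This step by the rule: 4.5 kcal/mol less 1.9 kcal/mol comes to 2.6 kcal/mol; the value computed at B3LYP-D3(BJ)/def2-SVP is 2.0 kcal/mol, 0.6 kcal/mol away, inside the margin.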